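`FC(F)(F)[C:9]([CH:1]=[CH2:6])=[CH2:8].O=C1C=C(Br)C(=O)[CH:5]=[CH:4]1`

The forecaster's first thought on seeing the structures was that the ring with its two carbonyl groups should be strongly electron-poor at the C4-C5 double bond.

As drawn, from left to right, this step is a Diels-Alder reaction.

Partner A is `[CH2:6]=[CH:1][C:9](=[CH2:8])C(F)(F)F`, which bears C1, C6, C8 and C9, and partner B is `O=C1[CH:4]=[CH:5]C(=O)C(Br)=C1`, which bears C4 and C5.

What do the drawings show? Partner A is a chain of four carbons, with double bonds at C1-C6 and C9-C8, and C9 bears the trifluoromethyl group. Partner B is a six-membered ring. Its C4 and C5 stand between the two carbonyl carbons, and the bromine sits on the other double bond of the ring. Two bonds form, C6-C4 and C8-C5. C1-C9 rises to a double bond, while C6-C1, C9-C8 and C4-C5 each drop to a single bond. At the transition state the reacting atoms form a ring of six atoms, in an endo arrangement.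

How high should the barrier be? The forecaster reasoned that the trifluoromethyl group would pull electron density out of partner A. It inferred that partner A would be a weakened donor. The forecaster judged the pairing to be mismatched, a poor donor meeting a good acceptor. It concluded that the barrier should stand above that of the same ring with the unsubstituted chain.

Which forming bond should be the shorter? The forecaster reasoned that the trifluoromethyl group would shift electron density toward the remote end at C6. It inferred that C6 should be the better nucleophilic end and that C6-C4 should be the shorter contact. The group was also expected to lie near the carbonyl beside C5 and to hold C8-C5 back, leaving it the longer contact. The bromine was expected to tell C4 from C5 only slightly.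

Where on the path should the saddle point sit? The forecaster reasoned that both forming contacts would still be long. It assumed that both partners would be only partly distorted. It concluded that the transition state should lie roughly midway along the path, a central one.

What do the calculated energies say? Unless something else is named, an energy here is an electronic energy at ωB97X-D/def2-TZVP on geometries from B3LYP-D3(BJ)/def2-SVP in the gas phase, and a barrier is counted from the separated molecules.

Between the frontier orbitals of the two molecules, the gap from the HOMO of partner B to the LUMO of partner A at B3LYP-D3(BJ)/def2-SVP, 6.2 eV, is larger than the gap from the HOMO of partner A to the LUMO of partner B at B3LYP-D3(BJ)/def2-SVP, 3.3 eV.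

What does reshaping the two molecules cost? The electronic distortion energy of partner B at B3LYP-D3(BJ)/def2-SVP in the gas phase, 8.7 kcal/mol, is smaller than that of partner A, 18.8 kcal/mol. The 18.8 kcal/mol of electronic energy to distort partner A, the 8.7 kcal/mol of electronic energy to distort partner B and the electronic interaction energy of -22.6 kcal/mol between them add up to the barrier of 4.9 kcal/mol in electronic energy above the separated molecules at B3LYP-D3(BJ)/def2-SVP in the gas phase.

The height at issue comes out as a 13.8 kcal/mol barrier in electronic energy above the separated molecules at ωB97X-D/def2-TZVP//B3LYP-D3(BJ)/def2-SVP in the gas phase. The blind forecast of 19.0 kcal/mol for the barrier in electronic energy above the separated molecules at ωB97X-D/def2-TZVP//B3LYP-D3(BJ)/def2-SVP in the gas phase lies 5.2 kcal/mol over the calculated value.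

The whole step comes to a -47.6 kcal/mol reaction energy in electronic energy between the separate, relaxed molecules of the two sides at ωB97X-D/def2-TZVP//B3LYP-D3(BJ)/def2-SVP in the gas phase.

How long are the forming bonds at the saddle point? The optimised structure has a C6-C4 distance of 2.24 Å at the transition state. The forecast of 2.18 Å for C6-C4 is 0.06 Å shorter than the calculated value and counts as a hit.

The second new bond appears in that structure as a C8-C5 distance of 2.27 Å. The forecast of 2.34 Å for C8-C5 is 0.07 Å longer than the calculated value and counts as a hit.

For scale, the path ends with a C6-C4 distance of 1.55 Å at the product end of the path and a C8-C5 distance of 1.56 Å.

By bond order is meant the Wiberg bond order in the IAO basis, at B3LYP-D3(BJ)/def2-SVP.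

What shape does the path take? The path runs in one stage, and along the path C6-C4 and C8-C5 change together. The saddle point has a synchronicity of 0.99 at the transition state.

How far have the bonds come there? The calculation finds C6-C4 with a bond order of 0.34 at the transition state and C8-C5 with a bond order of 0.32. The chain of partner A shows C1-C9 with a bond order of 1.34, C6-C1 with a bond order of 1.50 and C9-C8 with a bond order of 1.48. Partner B shows C4-C5 with a bond order of 1.44. The two forming bonds have made 34% of their change in bond order on average. The blind forecast that the transition state would be central does not hold: the saddle point is early.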